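Look at the step on the blackboard: `[CH:2]#[N+:3][S-:9].Cc1cccc([C:1](C)=[O:4])c1>>Cc1cccc([C@:1]2(C)[S:9][N:3]=[CH:2][O:4]2)c1`. As drawn, from left to right, this step is a 1,3-dipolar cycloaddition of a nitrile sulfide to a carbonyl group.

What sits at the reacting atoms? In the small molecule, C2 carries only a hydrogen and is joined by a triple bond to N3. N3 bears the formal positive charge and holds S9, which bears the formal negative charge. The other molecule is a ketone: its carbonyl carbon C1 carries a methyl group and a phenyl ring, and that ring has a second methyl group meta to C1. O4 is the carbonyl oxygen, bonded to C1 alone.

Which bonds are new? Two bonds form: C2-O4 joins the hydrogen-bearing carbon to the oxygen, and S9-C1 joins the sulfur to the carbonyl carbon. And the multiple bonds? O4-C1 drops to a single bond, and C2-N3, drawn triple on the left, is drawn double on the right. What do you get? A five-membered ring that runs C1, S9, N3, C2, O4, with no formal charges. C1 now bears four different groups, and the drawing gives it a defined configuration.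

Barriers are heights above the separated molecules; every barrier here is an electronic energy at B3LYP-D3(BJ)/def2-SVP; nothing was optimised in a solvent model: the gas-phase geometries are kept, and the energy in such a model is computed on them as they are. In the gas phase this step's barrier is 5.3 kcal/mol; in a conductor-like polarizable continuum model of toluene it is 7.2 kcal/mol, a shift of +1.9 kcal/mol with the change of medium. In the class as counted, 52 steps, eight of ten shifts lie from +1.2 kcal/mol to +2.7 kcal/mol, around a median of +1.9 kcal/mol; this step, itself counted, lies within that span. For a further step that belongs to this class, to get the barrier in the conductor-like model of toluene, add 1.9 kcal/mol to the one in the gas phase; the margin on that is 0.8 kcal/mol (so far does the span reach from its median); the margin is on the shift alone, not on how true the continuum model is. Put to this step, the rule gives 5.3 kcal/mol plus 1.9 kcal/mol, or 7.2 kcal/mol: to the tenth the barrier computed in the conductor-like model of toluene; had nothing been added, 1.9 kcal/mol would lie between the two.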